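`C[Si](C)(C)C[N:4]=[N+:1]=[N-:5].FC[C:2]#[CH:7]>>C[Si](C)(C)C[n:4]1[n:1][n:5][cH:7][c:2]1CF`

`C=C[N:4]=[N+:1]=[N-:5].FC[C:2]#[CH:7]>>C=C[n:4]1[n:1][n:5][cH:7][c:2]1CF`

The two reactions drawn here belong to one class: read from left to right, each is a 1,3-dipolar cycloaddition of an azide to an alkyne.

The single change between the two structures is the group on N4. In the (trimethylsilyl)methyl member, N4 is bonded to a methylene carbon, and that carbon is bonded to a silicon atom bearing three methyl groups. In the vinyl member, N4 is bonded directly to one carbon of a carbon-carbon double bond. Everything else in the drawings is identical. Each azide is a chain of three nitrogens, N4, N1 and N5, with a formal positive charge on the central N1 and a formal negative charge on the terminal N5. The partner in both reactions is one terminal alkyne, whose triple bond joins C7, which carries hydrogen, to C2, which carries a fluoromethyl group. In both members two bonds form, N4-C2 and N5-C7, and no bond breaks as drawn. The varied group therefore sits directly on an atom that acquires a new bond, while the group's own atoms stand outside both new bonds. Each product is a triazole, a ring of five atoms running N4, N1, N5, C7, C2. The varied group stands on N4, the fluoromethyl group on C2 and hydrogen on C7.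

The zero of both barriers is the separated molecules; the kind of energy and the level stay the same throughout: electronic energy, at B3LYP-D3(BJ)/def2-SVP; each structure is the one optimised in the gas phase, and the solvent model is laid on it by a single point; which barrier is the lower is said only for gaps over 1.0 kcal/mol.

The (trimethylsilyl)methyl member's barrier stands at 11.2 kcal/mol and the vinyl member's at 12.7 kcal/mol in the gas phase; the (trimethylsilyl)methyl member's is the lower by 1.5 kcal/mol.

The (trimethylsilyl)methyl member comes to a barrier of 12.9 kcal/mol in a conductor-like polarizable continuum model of acetonitrile, the vinyl member to one of 14.2 kcal/mol; the (trimethylsilyl)methyl member's is the lower by 1.3 kcal/mol.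

The change from the gas phase to the conductor-like model of acetonitrile moves the (trimethylsilyl)methyl member's barrier by +1.7 kcal/mol and the vinyl member's by +1.5 kcal/mol; the gap between the two, counted as the vinyl member's barrier less the (trimethylsilyl)methyl member's, changes from +1.5 kcal/mol to +1.3 kcal/mol, by 0.2 kcal/mol.

Across 420 counted pairs of 327 reactions in this class, the same change of medium moves a barrier by 2.0 kcal/mol in the median and a pair's gap by 0.3 kcal/mol, sizes without sign; eight of ten gaps move by 0.8 kcal/mol or less; where the gap is called in the gas phase, in 226 pairs, the order holds in the conductor-like model of acetonitrile in 185, turns in none and is too close to call in 41; this pair is among those counted.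

Turning to a further pair of the class, the gap in the conductor-like model of acetonitrile is usually found within 0.8 kcal/mol of the gap in the gas phase; a single barrier is another matter: its median move, 2.0 kcal/mol, is at least twice the gap's, 0.3 kcal/mol; these numbers are on the change of medium alone, not on how true the continuum model is.

Here the gap moves by 0.2 kcal/mol and so lies within the 0.8 kcal/mol that eight of ten keep; the pair's order holds: the (trimethylsilyl)methyl member has the lower barrier in the gas phase and in the conductor-like model of acetonitrile.

How often such an estimate holds was counted on some computed cases of the class; for further cases it may hold less often.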